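`CC(C)(C)[C:6]#[N+:2][N-:3]C.CO[CH:8]=[CH2:7]>>CO[C@@H:8]1[N:3](C)[N:2]=[C:6](C(C)(C)C)[CH2:7]1`

`CC(C)(C)[C:6]#[N+:2][N-:3]C.O=C[CH:8]=[CH2:7]>>CC(C)(C)[C:6]1=[N:2][N:3](C)[C@H:8](C=O)[CH2:7]1`

The two reactions shown share their class: either one, taken from left to right as drawn, is a 1,3-dipolar cycloaddition of a nitrile imine to an alkene.

Same left-hand molecule in the methoxy member and the formyl member: the nitrile imine, with C6 carrying a tert-butyl group and triple-bonded to N2, N2 carrying a formal plus charge, and N3 carrying a formal minus charge and a methyl group. Its partner on the left is an alkene in each case, with a methylene end C7 double-bonded to C8. On the right of each stands one molecule, a five-membered ring of C6, N2, N3, C8 and C7, with neither formal charge left. Two bonds are new there, for both members: C6-C7 forms and N3-C8 forms. C6-N2 is triple on the left and double on the right, and C7-C8 drops to a single bond. The one changed group is the substituent on C8: methoxy in the methoxy member, bound through its oxygen; formyl in the formyl member, bound through its carbon. On both sides it sits directly on C8, an atom whose bonds change, and C8 on the right is the ring carbon bonded to N3.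

The four numbers rest on the structures optimised at B3LYP-D3(BJ)/def2-SVP; either member's reaction energy is a difference between the separate, relaxed molecules of the two sides: right-hand side less left-hand side; reaction energies are ranked with their signs, the more negative being the lower, and not ranked at 1.0 kcal/mol or less apart; the four reaction energies are electronic energies, computed for the gas phase.

The reaction energies at B3LYP-D3(BJ)/def2-SVP are -65.7 kcal/mol (the methoxy member) and -63.0 kcal/mol (the formyl member); the methoxy member's reaction energy is the lower of the two, by 2.7 kcal/mol.

At ωB97M-V/def2-TZVP the reaction energy of the methoxy member is -70.9 kcal/mol and that of the formyl member -69.1 kcal/mol: a difference of 1.8 kcal/mol, and the methoxy member lies lower.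

The formyl member's reaction energy less the methoxy member's equals the energy of an exchange on paper, in which the formyl member's reaction runs forwards and the methoxy member's backwards.

Putting ωB97M-V/def2-TZVP in place of B3LYP-D3(BJ)/def2-SVP shifts the methoxy member's reaction energy by -5.2 kcal/mol and the formyl member's by -6.1 kcal/mol; the difference between the two changes by 0.9 kcal/mol, from +2.7 kcal/mol to +1.8 kcal/mol.

Within the class (149 counted pairs from 178 reactions), the median sizes are 5.2 kcal/mol for the shift of a reaction energy and 0.6 kcal/mol for the change of a difference; in eight pairs out of ten the change stays at 1.0 kcal/mol or less; of 101 pairs with a lower member at B3LYP-D3(BJ)/def2-SVP, that member is still the lower at ωB97M-V/def2-TZVP in 83, the other one in 3, and the call is too close in 15; that count includes this pair.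

Given a further pair from this class, no correction is applied: the difference at B3LYP-D3(BJ)/def2-SVP is taken over at ωB97M-V/def2-TZVP, and eight times out of ten that misses by 1.0 kcal/mol or less; of the 101 ranked pairs the ranking survives in 83; for a single reaction energy the median shift is 5.2 kcal/mol, two times the difference's 0.6 kcal/mol or more; whether either level is right in itself, these counts do not say.

Carried over unchanged, this pair's difference would be off by 0.9 kcal/mol, within the 1.0 kcal/mol allowed; the ranking is the same both times: the methoxy member lies lower at B3LYP-D3(BJ)/def2-SVP and at ωB97M-V/def2-TZVP.

How often such an estimate holds was counted on some computed cases of the class; for further cases it may hold less often.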